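A forecaster working blind on this step had the structures of both sides, the bonds that change, the level and the medium, and it had no number of the calculation. The reaction as drawn is `C[C:1]#[N+:3][CH2-:8].CO[C:7]#[C:2]C>>CO[C:7]1=[C:2](C)[CH2:8][N:3]=[C:1]1C`. The step drawn here, read from left to right, is a 1,3-dipolar cycloaddition of a nitrile ylide to an alkyne. Partner A is `[CH2-:8][N+:3]#[C:1]C`, which bears C1, N3 and C8, and partner B is `C[C:2]#[C:7]OC`, which bears C2 and C7.

In partner A, C1 carries a methyl group and is joined to N3 by a triple bond, and N3 is joined to C8, a methylene end with the formal negative charge. N3 bears the formal positive charge. In partner B, C7 carries the methoxy group, C2 carries a methyl group, and a triple bond joins them. Two bonds form, C1-C7 and C8-C2. No drawn sigma bond breaks, and the methyl groups stay on C1 and C2. The product `CO[C:7]1=[C:2](C)[CH2:8][N:3]=[C:1]1C` holds a five-membered ring. In that ring C7 and C2 are joined by a double bond, C1 and N3 by a double bond, and C8 and N3 by a single bond. Three questions are open at this point: how long the two forming bonds would be at the transition state, how high the barrier would be, and where on the path the transition state would lie.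

From these structures the forecaster judged partner A to be the electron-rich partner. It reasoned that C8 would carry the carbanion character and the largest coefficient of the filled frontier orbital, and that C1 would be the less nucleophilic end, a ranking that is probably mistaken, since in a simple nitrile ylide the nitrile carbon, here C1, usually has the larger coefficient and is the more nucleophilic end. The forecaster argued that the methoxy group would push electron density onto C2, and, mistakenly, that the empty frontier orbital of partner B would have its larger lobe on that carbon; it is the filled frontier orbital that has its larger lobe there. To the forecaster, on those premises, C8 reaching for C2 was the matched pairing, and C1 would then find C7. The forecaster expected the carbanion carbon C8, which it took for the nucleophilic end, to lead, so the C8-C2 bond should be well advanced at the transition state while C1-C7 should lag. It concluded that both forming distances should stay long, with C8-C2 the shorter of the two. The forecaster reasoned that an electron-rich alkyne would leave a wider gap between the frontier orbitals than an electron-poor alkyne, and that the barrier should reflect that gap. It judged that little of the new sigma bonding would be established, and that partner A should still be close to its linear shape. The transition state should therefore lie early on the path toward the ring.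

In the calculation, the path runs in one stage. Its saddle point has C1-C7 at 2.30 Å at the transition state, and the forecast of 2.60 Å for C1-C7 was 0.30 Å too long. The other new bond stands at C8-C2 at 2.81 Å. The forecast of 2.25 Å for C8-C2 was 0.56 Å too short. For scale, the closed ring has C1-C7 at 1.48 Å at the product end of the path and C8-C2 at 1.51 Å.

For the state of the bonding, charges are IAO charges and bond orders are Wiberg bond orders in the IAO basis, at B3LYP-D3(BJ)/def2-SVP. At the saddle point stand a C1-C7 bond order of 0.21 at the transition state and a C8-C2 bond order of 0.15. The bonds already present in the partners carry a C7-C2 bond order of 2.52 and a C8-N3 bond order of 1.49. C1-C7 has covered 20% of the way to its product bond order, and C8-C2 has covered 14% of the way to its product bond order. On average the two forming bonds stand at 17% of their change in bond order, with a synchronicity of 0.85 at the transition state. The blind forecast that the transition state would be early holds: the transition state is early.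

The energetics remain, and unless something else is named, an energy here is an electronic energy at ωB97M-V/def2-TZVP on geometries from B3LYP-D3(BJ)/def2-SVP in the gas phase and a barrier is counted from the separated molecules. Reaching the saddle-point shapes comes at a price on both sides: the electronic distortion energy of partner A at B3LYP-D3(BJ)/def2-SVP in the gas phase, 8.1 kcal/mol, and that of partner B, 8.0 kcal/mol, are about the same. Against that price stands an electronic interaction energy of -9.3 kcal/mol between the two distorted partners at the transition state at B3LYP-D3(BJ)/def2-SVP in the gas phase. The whole step carries a reaction energy that comes to -103.3 kcal/mol in electronic energy between the separate, relaxed molecules of the two sides at ωB97M-V/def2-TZVP//B3LYP-D3(BJ)/def2-SVP in the gas phase. With the saddle point and the minima on both sides kept as optimised at B3LYP-D3(BJ)/def2-SVP, the barrier in electronic energy above the separated molecules in the gas phase comes to 6.7 kcal/mol at B3LYP-D3(BJ)/def2-SVP, 8.7 kcal/mol at B3LYP-D3(BJ)/def2-TZVP, 6.8 kcal/mol at M06-2X/6-31G(d), 11.0 kcal/mol at ωB97X-D/def2-TZVP and 9.4 kcal/mol at ωB97M-V/def2-TZVP. The blind forecast of 12.0 kcal/mol for the barrier in electronic energy above the separated molecules at ωB97M-V/def2-TZVP//B3LYP-D3(BJ)/def2-SVP in the gas phase was 2.6 kcal/mol too high.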